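Let us start at the reactant end of the path, with every bond of the ring still as drawn. On the board we have `O[C@@H:5]1[C:8](=[O:1])[CH2:6][NH:7][CH2:9]1`, a ring of five atoms: the carbonyl carbon C8, the methylene C6, the nitrogen N7, the methylene C9 and the carbinol carbon C5, which carries the hydroxyl group. O1 sits on C8 outside the ring.

Now the product side: `[O+:1]#[C-:8]`, `[NH:7]=[CH2:6]` and `O[CH:5]=[CH2:9]`. Three fragments come out of one ring, so three ring bonds have to go. C5-C8 breaks, C6-C8 breaks, and that frees C8 with its oxygen as carbon monoxide. C9-N7 breaks, and that separates what remains into the imine and the enol. The two ring bonds that survive change their character: N7-C6 rises to a double bond, and C5-C9 rises to a double bond; outside the ring, C8-O1 rises to a triple bond.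

So here are our questions. What do the three breaking bonds look like near the start of the stretch in which they change, and what has the energy done there? How high is the top, and where on the path does it lie? Do C9-N7 and C5-C8 change one after the other or not? And how much of the three bonds remains at the product end?

We need two conventions on the board. For the bonds, charges are IAO charges and bond orders are Wiberg bond orders in the IAO basis. For the energies, the level is B3LYP-D3(BJ)/def2-SVP in the gas phase and the energies are given in electronic energy, unless something else is named; a barrier is counted from the minimum at the reactant end of the path.

We walk in from the reactant side and look at the two bonds on C8 and at the bond between C9 and N7. The calculation gives us a point close to the start: at 3% of the stretch of the path in which the bonds change the electronic energy at B3LYP-D3(BJ)/def2-SVP in the gas phase is 16.8 kcal/mol above the minimum at the reactant end of the path, with C5-C8 at 1.70 Å (bond order 0.85), C9-N7 at 1.62 Å (0.95), C6-C8 at 1.67 Å (0.89).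

Next we ask about sequence. The bond at nitrogen lies across the ring from the carbonyl carbon, and nothing in the drawing tells us whether it waits for C8 to loosen its hold. According to the calculation, along the path C9-N7 and C5-C8 change together.

Then the top. Where is it? In the calculation the transition state lies at 49% of the stretch of the path in which the bonds change. For its height the calculation gives a barrier of 68.8 kcal/mol in electronic energy above the minimum at the reactant end of the path at B3LYP-D3(BJ)/def2-SVP in the gas phase. With the second functional on the same geometries it gives a barrier of 75.0 kcal/mol in electronic energy above the minimum at the reactant end of the path at ωB97M-V/def2-TZVP//B3LYP-D3(BJ)/def2-SVP in the gas phase.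

Beyond the top we keep our eyes on the same three distances, now between fragments that are coming apart, and on the energy of the trio of carbon monoxide, imine and enol still lying close to one another. Near the product end of the stretch the calculation shows that at 97% of the stretch of the path in which the bonds change the electronic energy at B3LYP-D3(BJ)/def2-SVP in the gas phase is 50.7 kcal/mol above the minimum at the reactant end of the path, with C5-C8 at 2.60 Å (bond order 0.06), C9-N7 at 2.58 Å (0.04), C6-C8 at 2.53 Å (0.07).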